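How high is the barrier of this step, `NC(=O)[C@@H]1C[C@@H:6]2[CH:3]=[CH:2][C@H:4]1[N:5]=[N:9]2>>NC(=O)[C@@H]1C[CH:6]=[CH:3][CH:2]=[CH:4]1.[N:9]#[N:5]`, and how far does the number differ from level to level?

Start with the bonds. C6-N9 breaks and N5-C4 breaks. Those are the two bonds that tie N5 and N9 to the ring carbons, and N9-N5, a double bond on the left, ends as the triple bond of the free molecule on the right. In the carbon frame, C6-C3 rises to a double bond, C4-C2 rises to a double bond, and C2-C3 drops to a single bond.

Now read the reactant. C4 and C6 are its bridgeheads, and three bridges link them: N5 and N9; C2 and C3; and two unlabelled ring carbons, a methylene and the carbon that carries the carboxamide group, which is bonded to C4. With the nitrogen bridge gone, a six-membered ring remains.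

The step drawn here, read from left to right, is a retro-Diels-Alder loss of dinitrogen from the bridged adduct of an azine and an alkene or allene.

The saddle point and the minima on both sides were optimised at B3LYP-D3(BJ)/def2-SVP, and every other level here is a single point on those structures. Three questions are open. What barrier does each level give? What reaction energy does each give? How large is each shift against the geometry's own level?

Unless something else is named, barriers are counted from the reactant at its lowest located minimum and given in electronic energy, in the gas phase, at B3LYP-D3(BJ)/def2-SVP. The calculation gives this step a 6.6 kcal/mol barrier above the reactant at its lowest located minimum, in electronic energy at B3LYP-D3(BJ)/def2-SVP in the gas phase. The first single point brings a 10.1 kcal/mol barrier above the reactant at its lowest located minimum, in electronic energy at PBE0-D3(BJ)/def2-SVP//B3LYP-D3(BJ)/def2-SVP in the gas phase. The second brings an 11.5 kcal/mol barrier above the reactant at its lowest located minimum, in electronic energy at ωB97X-D/def2-SVP//B3LYP-D3(BJ)/def2-SVP in the gas phase. The third yields a 9.2 kcal/mol barrier above the reactant at its lowest located minimum, in electronic energy at M06-2X/6-311+G(d,p)//B3LYP-D3(BJ)/def2-SVP in the gas phase. The fourth yields a 10.2 kcal/mol barrier above the reactant at its lowest located minimum, in electronic energy at ωB97M-V/def2-TZVP//B3LYP-D3(BJ)/def2-SVP in the gas phase.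

Now the two ends of the step. Its starting figure is a reaction energy that comes to -35.5 kcal/mol between the separate, relaxed molecules of the two sides, in electronic energy at B3LYP-D3(BJ)/def2-SVP in the gas phase. The first single point has a reaction energy that comes to -27.6 kcal/mol between the separate, relaxed molecules of the two sides, in electronic energy at PBE0-D3(BJ)/def2-SVP//B3LYP-D3(BJ)/def2-SVP in the gas phase. The second has a reaction energy that comes to -33.6 kcal/mol between the separate, relaxed molecules of the two sides, in electronic energy at ωB97X-D/def2-SVP//B3LYP-D3(BJ)/def2-SVP in the gas phase. The third comes out with a reaction energy that comes to -39.1 kcal/mol between the separate, relaxed molecules of the two sides, in electronic energy at M06-2X/6-311+G(d,p)//B3LYP-D3(BJ)/def2-SVP in the gas phase. The fourth comes out with a reaction energy that comes to -38.9 kcal/mol between the separate, relaxed molecules of the two sides, in electronic energy at ωB97M-V/def2-TZVP//B3LYP-D3(BJ)/def2-SVP in the gas phase.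

That leaves the shifts of the barrier, taken in the same order. With B3LYP-D3(BJ)/def2-SVP as the reference, PBE0-D3(BJ)/def2-SVP//B3LYP-D3(BJ)/def2-SVP gives a barrier, counted from the reactant at its lowest located minimum, that is 3.5 kcal/mol higher, in electronic energy in the gas phase. Turning to the second single point, with B3LYP-D3(BJ)/def2-SVP as the reference, ωB97X-D/def2-SVP//B3LYP-D3(BJ)/def2-SVP gives a barrier, counted from the reactant at its lowest located minimum, that is 4.9 kcal/mol higher, in electronic energy in the gas phase. For the third, with B3LYP-D3(BJ)/def2-SVP as the reference, M06-2X/6-311+G(d,p)//B3LYP-D3(BJ)/def2-SVP gives a barrier, counted from the reactant at its lowest located minimum, that is 2.6 kcal/mol higher, in electronic energy in the gas phase. For the fourth, with B3LYP-D3(BJ)/def2-SVP as the reference, ωB97M-V/def2-TZVP//B3LYP-D3(BJ)/def2-SVP gives a barrier, counted from the reactant at its lowest located minimum, that is 3.6 kcal/mol higher, in electronic energy in the gas phase.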